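The bonds to be broken and those that change their order carry the atom labels of the reaction as drawn: `N#C[C:9]1=[C:2](Oc2ccccc2)[C@@H:7]2O[C@H:5]1[CH:4]=[CH:6]2>>N#C[c:9]1[c:2](Oc2ccccc2)[cH:7]o[cH:5]1.[CH:6]#[CH:4]`. The step drawn here, read from left to right, is a retro-Diels-Alder loss of an alkyne from a 7-oxanorbornadiene to a furan. The reactant is a bicycle with two bridgehead carbons, C5 and C7, each bearing one hydrogen. Three bridges span them: a ring oxygen, the C4-C6 alkene unit and the C2-C9 alkene unit. C2 carries a phenoxy group, attached through its oxygen, and C9 carries a cyano group, while C4 and C6 each bear one hydrogen. C7 is bonded to C2 and C6, and C5 is bonded to C9 and C4. As drawn, the bridges make three rings: two five-membered rings, each holding the ring oxygen, and one six-membered carbocycle of C2, C9, C5, C4, C6 and C7. Two bonds break: C7-C6 and C5-C4, one at each bridgehead. No bond forms between atoms that are unbonded in the reactant, and C5 and C7 keep their bonds to the ring oxygen. C4-C6, a double bond in the reactant, becomes the triple bond of acetylene, the second product, with one hydrogen on each carbon. C7-C2 and C9-C5, single bonds in the reactant, gain double-bond character, while C2-C9, a double bond in the reactant, loses some of that character. The five-membered ring of the ring oxygen with C5, C9, C2 and C7 is then the furan, with its phenoxy and cyano groups on adjacent ring carbons. Both barriers count from the reactant at its lowest located minimum, at B3LYP-D3(BJ)/def2-SVP in the gas phase, with geometries and harmonic frequencies of that level; in this class one molecule passes through the saddle point. Vibrations keep half a quantum each even at absolute zero: the zero-point energy; its change on the way to the saddle point goes into the barrier. In electronic energy 40.8 kcal/mol, with zero-point energy 37.4 kcal/mol: this reaction's correction comes to -3.4 kcal/mol. 196 reactions counted for the class: a median correction of -2.9 kcal/mol, four in five between -3.4 kcal/mol and -2.3 kcal/mol. A margin of 0.6 kcal/mol around the electronic barrier less 2.9 kcal/mol took in at least four in five of these reactions: keep it for a further reaction. 40.8 kcal/mol less 2.9 kcal/mol leaves 37.9 kcal/mol; computed: 37.4 kcal/mol; the gap, 0.5 kcal/mol, lies inside the margin.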